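The forecaster could see the drawn structures, the list of bonds that change, the level and the medium; no energy, length or bond order of the calculation was at hand. The reactant `C/[CH:6]=[C:9](/N)[N:4](C)[CH:3](N)[NH2:5]` carries H5 on N5. N5 is bonded to C3, which also bears a free amino group and is joined to N4. N4 carries a methyl group and is bonded to C9, and C9 bears an amino group and is drawn with a double bond to C6, whose other substituent is a methyl group. Reading the atoms H5, N5, C3, N4, C9 and C6 in turn gives a ring of six reacting atoms at the transition state. In the step, C6-H5 forms, N5-H5 breaks and C3-N4 breaks. C3-N5 rises to a double bond, N4-C9 rises to a double bond, and C9-C6 drops to a single bond. The molecule thereby splits into `[H]/N=C/N` and `CC/C(N)=N\C`.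

The forecaster reasoned that the amino group on C3 would push electron density toward the breaking link to N4. It reasoned that the amino group on C9 would make C6 ready to take up a proton-like hydrogen from N5. The forecaster thought that the carbon-nitrogen single bond of a geminal diamine would be weak and that both fragments would be stabilised by conjugation with their amino groups. The step should therefore release energy, and the barrier was expected to be moderate for a fragmentation of this type. The forecaster argued that a process releasing energy with a ready hydrogen donor should have a central transition state. The heavy-atom bond was expected to be stretched but not gone, and H5 was expected to lie between its old and its new partner.

Turning to the optimised saddle point, the geometry comes before the energies. The heavy-atom bond starts with C3-N4 measuring 1.50 Å at the reactant end of the path, and the saddle point has C3-N4 measuring 2.47 Å at the transition state. The forecast of 2.05 Å for C3-N4 is 0.42 Å shorter than the calculated value. For the hydrogen on its way to carbon, the optimised structure shows C6-H5 measuring 1.82 Å. On this distance, the forecast of 1.40 Å for C6-H5 is 0.42 Å shorter than the calculated value. The bond that H5 leaves stands with N5-H5 measuring 1.10 Å.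

How far has each bond come? Here by bond order is meant the Wiberg bond order in the IAO basis, by charge the IAO charge. In the calculation, C3-N4 has made 80% of its change in bond order at the transition state, while N5-H5 has made 24% of its change in bond order and C6-H5 has made 18% of its change in bond order. Over the set, the three forming and breaking bonds have made 41% of their change in bond order on average, and the analysis assigns a synchronicity of 0.52 at the transition state. As to where the saddle point lies on the path, the blind forecast that the transition state would be central holds: this is a central transition state.

The last question is the height of the barrier. For what comes now, energies are given in electronic energy at B3LYP-D3(BJ)/def2-SVP in the gas phase, unless something else is named, and a barrier is counted from the minimum at the reactant end of the path. Single points on the same geometries yield a barrier of 31.9 kcal/mol in electronic energy above the minimum at the reactant end of the path at M06-2X/def2-TZVP//B3LYP-D3(BJ)/def2-SVP in the gas phase. A second functional returns a barrier of 31.2 kcal/mol in electronic energy above the minimum at the reactant end of the path at ωB97M-V/def2-TZVP//B3LYP-D3(BJ)/def2-SVP in the gas phase. The fragmentation comes with a reaction energy of -13.0 kcal/mol in electronic energy between the minima at the two ends of the path at B3LYP-D3(BJ)/def2-SVP in the gas phase. At the level of the geometry itself the calculation finds a barrier of 24.3 kcal/mol in electronic energy above the minimum at the reactant end of the path at B3LYP-D3(BJ)/def2-SVP in the gas phase. Set against this number, the blind forecast of 30.0 kcal/mol for the barrier in electronic energy above the minimum at the reactant end of the path at B3LYP-D3(BJ)/def2-SVP in the gas phase lies 5.7 kcal/mol over the calculated value.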